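In `CCO[C:7]1=[CH:3][CH:8]=[CH:4][C@@:5]1(C)[C:2](=O)OC>>CCO[C@:7]1([C:2](=O)OC)[CH:3]=[CH:8][CH:4]=[C:5]1C`, C2-C7 forms and C2-C5 breaks. The step drawn here, read from left to right, is a [1,5]-sigmatropic shift of an acyl group around a cyclopentadiene ring. The reactant `CCO[C:7]1=[CH:3][CH:8]=[CH:4][C@@:5]1(C)[C:2](=O)OC` is a neutral cyclopentadiene with the five ring carbons C5, C4, C8, C3 and C7, in which C7 is double-bonded to C3 and C8 is double-bonded to C4. C3, C8 and C4 carry one hydrogen each. C7 bears an ethoxy group, attached through its oxygen. C5 is the one saturated ring carbon and a stereocentre: it is bonded to its ring neighbours C4 and C7, to a methyl group and to C2. C2 is the carbonyl carbon of a methyl ester group, and this group is attached to the ring through C2, with the carbonyl oxygen and the methoxy oxygen both on that carbon. C5 and C7 are directly bonded neighbours in the ring, so the ester group passes between adjacent ring atoms and the five-membered carbon ring remains intact. The ethoxy group stays on C7 and the methyl group stays on C5. Four ring bonds change order in the same step: C5-C4 rises to a double bond, C3-C8 rises to a double bond, C7-C3 drops to a single bond and C8-C4 drops to a single bond. The product `CCO[C@:7]1([C:2](=O)OC)[CH:3]=[CH:8][CH:4]=[C:5]1C` is an isomeric cyclopentadiene whose saturated ring carbon is C7, a new stereocentre bearing both the ethoxy group and the ester group, while C5 is now a doubly bonded ring carbon bearing the methyl group. Barriers from the reactant at its lowest located minimum, in electronic energy, in the gas phase, on geometries optimised at B3LYP-D3(BJ)/def2-SVP. This step's barrier is 33.7 kcal/mol at B3LYP-D3(BJ)/def2-SVP and 36.1 kcal/mol at ωB97M-V/def2-TZVP: it moves by +2.4 kcal/mol. For that change the class's median is +2.2 kcal/mol over 136 steps computed alike; eight of ten lie between 0.0 kcal/mol and +3.3 kcal/mol; this step lies inside that span. Add the class's median to a barrier at B3LYP-D3(BJ)/def2-SVP: in eight of ten or more of these steps the sum lay within 2.2 kcal/mol of the barrier at ωB97M-V/def2-TZVP; on a next step of the class allow for as much. On this step itself 33.7 kcal/mol with the median added gives 35.9 kcal/mol, 0.2 kcal/mol from the 36.1 kcal/mol at ωB97M-V/def2-TZVP: within that allowance; with nothing added the two barriers lie 2.4 kcal/mol apart; this step is itself among the 136 steps counted.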